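The question: how high is the barrier of the step `COC[C:5](C(=O)OC)=[CH2:6].C[C:7](=[O:3])[O:8][OH:10]>>COC[C@:5]1(C(=O)OC)[CH2:6][O:10]1.C[C:7]([OH:3])=[O:8]`, and what exactly does that number mean?

Three bonds have to form, C6-O10, C5-O10 and H10-O3, and two have to break, O10-H10 and O10-O8. C6-C5 drops to a single bond, C7-O3 drops to a single bond, and O8-C7 rises to a double bond. O10 starts on the peracid, bonded to O8 and H10, and ends bonded to C5 and C6, while H10 passes from O10 to O3 in the same step. The step drawn here, read from left to right, is an epoxidation of an alkene by a peracid (the Prilezhaev reaction). How high does the saddle point of this change stand, and what becomes of that height when the kind of energy or the level of theory is changed?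

Unless something else is named, an energy here is an electronic energy at ωB97M-V/def2-TZVP on geometries from B3LYP-D3(BJ)/def2-SVP in the gas phase and a barrier is counted from the separated molecules. On this footing the calculation has a barrier that comes to 24.6 kcal/mol above the separated molecules, in electronic energy at ωB97M-V/def2-TZVP//B3LYP-D3(BJ)/def2-SVP in the gas phase.

What does zero-point energy do to this height? With it included, the step has a barrier that comes to 24.4 kcal/mol above the separated molecules, in electronic energy with zero-point energy at ωB97M-V/def2-TZVP//B3LYP-D3(BJ)/def2-SVP in the gas phase. What about enthalpy? Here the saddle point stands at a barrier that comes to 24.4 kcal/mol above the separated molecules, in enthalpy at ωB97M-V/def2-TZVP//B3LYP-D3(BJ)/def2-SVP in the gas phase. Free energy is the next kind, and for it the step shows a barrier that comes to 36.0 kcal/mol above the separated molecules, in free energy (harmonic, 1 atm) at ωB97M-V/def2-TZVP//B3LYP-D3(BJ)/def2-SVP in the gas phase.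

The vibrations can also be treated in another way. In the treatment after Grimme, the entropy of each vibration lies between that of a harmonic oscillator and that of a free rotor, the softer the vibration the closer to the rotor, while zero-point energy and enthalpy stay harmonic. This treatment leads to a barrier that comes to 37.3 kcal/mol above the separated molecules, in free energy (low modes after Grimme, 1 atm) at ωB97M-V/def2-TZVP//B3LYP-D3(BJ)/def2-SVP in the gas phase.

What remains is the standard state. The change of standard state brings a barrier that comes to 34.1 kcal/mol above the separated molecules, in free energy (harmonic, 1 M) at ωB97M-V/def2-TZVP//B3LYP-D3(BJ)/def2-SVP in the gas phase. With the treatment after Grimme, the same change brings a barrier that comes to 35.4 kcal/mol above the separated molecules, in free energy (low modes after Grimme, 1 M) at ωB97M-V/def2-TZVP//B3LYP-D3(BJ)/def2-SVP in the gas phase.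

Now the geometries stay fixed and only the level of the energy changes. On the geometries optimised at B3LYP-D3(BJ)/def2-SVP, the saddle point's and those of the minima on both sides, the barrier in electronic energy above the separated molecules in the gas phase comes to 11.7 kcal/mol at B3LYP-D3(BJ)/def2-SVP, 10.7 kcal/mol at B3LYP-D3(BJ)/6-31G(d), 25.6 kcal/mol at M06-2X/6-31G(d), 18.2 kcal/mol at PBE0-D3(BJ)/def2-TZVP and 24.6 kcal/mol at ωB97M-V/def2-TZVP.

How does each of these stand against the level of the geometries themselves? Set against B3LYP-D3(BJ)/def2-SVP, B3LYP-D3(BJ)/6-31G(d)//B3LYP-D3(BJ)/def2-SVP moves the barrier, counted from the separated molecules, by 1.0 kcal/mol: the two values count as about the same; both barriers are in electronic energy in the gas phase. Next, set against B3LYP-D3(BJ)/def2-SVP, M06-2X/6-31G(d)//B3LYP-D3(BJ)/def2-SVP raises the barrier, counted from the separated molecules, by 13.9 kcal/mol; both barriers are in electronic energy in the gas phase. Then, set against B3LYP-D3(BJ)/def2-SVP, PBE0-D3(BJ)/def2-TZVP//B3LYP-D3(BJ)/def2-SVP raises the barrier, counted from the separated molecules, by 6.5 kcal/mol; both barriers are in electronic energy in the gas phase.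

Where does the step lead? The path has a reaction energy of -45.9 kcal/mol between the minima at the two ends of the path, in electronic energy at B3LYP-D3(BJ)/def2-SVP in the gas phase. The step shows a reaction energy of -48.5 kcal/mol between the minima at the two ends of the path, in electronic energy at ωB97M-V/def2-TZVP//B3LYP-D3(BJ)/def2-SVP in the gas phase.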